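Notes to self on what "the barrier" means for this cycloaddition. Start with the drawn structures. The diene `[CH2:9]=[CH:5]/[CH:4]=[CH:7]/Br` carries a bromine on C7, while its other end, C9, is a plain methylene. In the quinone `O=C1C=CC(=O)[C:6](F)=[CH:1]1` the reacting double bond is C6-C1. C6 bears the fluorine, C1 only a hydrogen, and each of the two sits next to a carbonyl carbon. C9-C6 forms and C7-C1 forms, so a new six-membered carbocycle is fused onto the quinone ring in `O=C1C=CC(=O)[C@:6]2(F)[CH2:9][CH:5]=[CH:4][C@H:7](Br)[C@H:1]12`. C9-C5 drops to a single bond, C4-C7 drops to a single bond, C6-C1 drops to a single bond, and C5-C4 rises to a double bond. The path treated is the endo one, with six reacting atoms in the ring at the saddle point.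

The forecaster reasoned that two carbonyl groups and the fluorine should pull electron density from the quinone double bond. It thought that bromine would perturb the diene only weakly. The forecaster expected some cost from making a fully substituted carbon at C6 and from bringing the diene into its reactive shape. For the reaction energy, the forecaster argued that trading two pi bonds for two sigma bonds should release energy, and that lost quinone conjugation would take some of it back.

Convention before any energy: unless something else is named, an energy here is an electronic energy at ωB97M-V/def2-TZVP on geometries from B3LYP-D3(BJ)/def2-SVP in the gas phase, and a barrier is counted from the separated molecules. For the climb to the saddle point, the blind forecast of 15.0 kcal/mol for the barrier in electronic energy above the separated molecules at ωB97M-V/def2-TZVP//B3LYP-D3(BJ)/def2-SVP in the gas phase came out 1.7 kcal/mol too low, which counts as a hit. The blind forecast of -30.0 kcal/mol for the reaction energy in electronic energy between the separate, relaxed molecules of the two sides at ωB97M-V/def2-TZVP//B3LYP-D3(BJ)/def2-SVP in the gas phase came out 15.2 kcal/mol too high.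

Now the same geometries at other levels: with the saddle point and the minima on both sides kept as optimised at B3LYP-D3(BJ)/def2-SVP, the barrier in electronic energy above the separated molecules in the gas phase comes to 9.7 kcal/mol at B3LYP-D3(BJ)/def2-SVP, 14.1 kcal/mol at B3LYP-D3(BJ)/def2-TZVP, 12.7 kcal/mol at M06-2X/6-31G(d), 11.3 kcal/mol at PBE0-D3(BJ)/def2-TZVP and 16.7 kcal/mol at ωB97M-V/def2-TZVP. Against the geometry's own level, going from B3LYP-D3(BJ)/def2-SVP to B3LYP-D3(BJ)/def2-TZVP//B3LYP-D3(BJ)/def2-SVP, in electronic energy in the gas phase, raises the barrier, counted from the separated molecules, by 4.4 kcal/mol. Changing the functional as well, going from B3LYP-D3(BJ)/def2-SVP to M06-2X/6-31G(d)//B3LYP-D3(BJ)/def2-SVP, in electronic energy in the gas phase, raises the barrier, counted from the separated molecules, by 3.0 kcal/mol. Finally, going from B3LYP-D3(BJ)/def2-SVP to PBE0-D3(BJ)/def2-TZVP//B3LYP-D3(BJ)/def2-SVP, in electronic energy in the gas phase, raises the barrier, counted from the separated molecules, by 1.6 kcal/mol.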